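We put the step on the board: `C1CC1[C:7]([CH:6]=[CH2:3])=[N+:4]=[N-:2]>>C1CC1[C:7]1=[CH:6][CH2:3][N:2]=[N:4]1`. Now the bonds, by their labels: C3-N2 forms, C3-C6 and C7-N4 drop to single bonds, and C6-C7 rises to a double bond. Let us read the left side slowly. C7 carries the cyclopropyl group, the vinyl unit through C6 and the diazo unit through N4; C3 is the methylene end of the vinyl unit, and N2 is the terminal nitrogen. The formal plus stands on N4 and the formal minus on N2, and the right side carries no formal charges. As drawn, the product holds a five-membered ring of C7, C6, C3, N2 and N4, with the three-membered ring still attached to C7.

As drawn, from left to right, this step is a 1,5-electrocyclisation of a vinyldiazo compound to a 3H-pyrazole.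

We have one set of geometries for this: the saddle point and the minima on both sides are optimised at B3LYP-D3(BJ)/def2-SVP in the gas phase, and every other level we take up is a single point on those geometries. Two questions go on the board. How high is the saddle point above the reactant, and how large is the energy difference between the two sides? And what do those two numbers come to at each level we have?

What follows is electronic energy at B3LYP-D3(BJ)/def2-SVP in the gas phase wherever nothing else is named, with each barrier counted from the reactant at its lowest located minimum. The step from `C=CC(=[N+]=[N-])C1CC1` carries a 25.7 kcal/mol barrier in electronic energy above the reactant at its lowest located minimum at B3LYP-D3(BJ)/def2-SVP in the gas phase. Between `C=CC(=[N+]=[N-])C1CC1` and `C1=C(C2CC2)N=NC1` the calculation finds a reaction energy in electronic energy between the separate, relaxed molecules of the two sides at B3LYP-D3(BJ)/def2-SVP in the gas phase that comes to -9.1 kcal/mol.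

Next we keep the functional and change the basis set, to B3LYP-D3(BJ)/6-31G(d). Here the step carries a 24.1 kcal/mol barrier in electronic energy above the reactant at its lowest located minimum at B3LYP-D3(BJ)/6-31G(d)//B3LYP-D3(BJ)/def2-SVP in the gas phase. The two sides come out with a reaction energy in electronic energy between the separate, relaxed molecules of the two sides at B3LYP-D3(BJ)/6-31G(d)//B3LYP-D3(BJ)/def2-SVP in the gas phase that comes to -12.5 kcal/mol. In electronic energy in the gas phase, the change from B3LYP-D3(BJ)/def2-SVP to B3LYP-D3(BJ)/6-31G(d)//B3LYP-D3(BJ)/def2-SVP lowers the barrier, counted from the reactant at its lowest located minimum, by 1.6 kcal/mol.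

Then we change functional and basis set in the same move, to M06-2X/def2-TZVP. Now the step carries a 29.5 kcal/mol barrier in electronic energy above the reactant at its lowest located minimum at M06-2X/def2-TZVP//B3LYP-D3(BJ)/def2-SVP in the gas phase. The two sides come out with a reaction energy in electronic energy between the separate, relaxed molecules of the two sides at M06-2X/def2-TZVP//B3LYP-D3(BJ)/def2-SVP in the gas phase that comes to -12.7 kcal/mol. In electronic energy in the gas phase, the change from B3LYP-D3(BJ)/def2-SVP to M06-2X/def2-TZVP//B3LYP-D3(BJ)/def2-SVP raises the barrier, counted from the reactant at its lowest located minimum, by 3.8 kcal/mol.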